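What is the barrier of this step at two levels of theory, where does it stand among the steps of its class, and what should be allowed for on a next step of that class? In `C[CH2:5][C@@H:1](O)[CH2:8][CH:4]=[O:3]>>C/[CH:5]=[CH:1]\O.[OH:3][CH:4]=[CH2:8]`, a hydroxyl group stands on C1, a methyl group stands on C5, C4 and O3 make up an aldehyde group, and C8 is the methylene between C1 and C4. The bonds that change in this step: a hydrogen-oxygen bond forms, a carbon-carbon bond breaks, a carbon-hydrogen bond breaks, two carbon-carbon single bonds become double bonds and a carbon-oxygen double bond becomes a single bond; the members of its class, steps that start from one molecule, drawn from two public data sets and recomputed here, share this pattern. The sorting looks at the changing bonds and at which of them share an atom, at nothing beyond in the molecule; the members hold up to 10 non-hydrogen atoms. The reactant `C[CH2:5][C@@H:1](O)[CH2:8][CH:4]=[O:3]` is a single open-chain aldehyde of five carbons with a stereocentre at C1, which bears one hydrogen besides the hydroxyl group. C5 is a methylene that carries H5, and C4 bears the aldehyde hydrogen. The C5-H5 bond breaks and the O3-H5 bond forms, taking H5 from carbon to oxygen. The C1-C8 bond breaks, which cuts the chain into fragments of three carbons and two carbons. At the saddle point O3, H5, C5, C1, C8 and C4 form a ring of six atoms. C5-C1 rises to a double bond in `C/[CH:5]=[CH:1]\O`, an enol with its methyl group and hydroxyl group drawn cis across that bond. C8-C4 rises to a double bond and C4-O3 drops to a single bond in `[CH2:8]=[CH:4][OH:3]`, vinyl alcohol, in which O3 now bears the former H5 and C8 is a terminal methylene. Counted from the minimum at the reactant end of the path: electronic energies, gas phase, geometries from B3LYP-D3(BJ)/def2-SVP throughout. At B3LYP/def2-SVP this step's barrier is 49.9 kcal/mol, at B3LYP-D3(BJ)/def2-SVP 49.6 kcal/mol: a move by -0.3 kcal/mol. Over 32 steps of the class, computed alike, that change has a median of -0.8 kcal/mol; its middle eight tenths run from -1.2 kcal/mol to -0.2 kcal/mol: this step lies inside that span. The barrier at B3LYP-D3(BJ)/def2-SVP of a next step computed alike is estimated by its barrier at B3LYP/def2-SVP with the class's median added, give or take 0.6 kcal/mol: the sum lay that near in eight of ten or more of the steps counted. If nothing is added, this step's barrier at B3LYP/def2-SVP is 0.3 kcal/mol off the one at B3LYP-D3(BJ)/def2-SVP; adding the median gives 49.1 kcal/mol and leaves 0.5 kcal/mol: within the allowance; for this one step adding the median widens the miss. This step is one of the 32 steps counted.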